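`C[SiH:6](C)[CH2:9]/[CH:5]=[CH:8]/[N+](=O)[O-]>>C[SiH:6](C)[C@H:8]([N+](=O)[O-])[CH:5]=[CH2:9]`

`CC(C)(C)/[CH:8]=[CH:5]/[CH2:9][SiH:6](C)C>>CC(C)(C)[C@H:8]([SiH:6](C)C)[CH:5]=[CH2:9]`

The pair shown is made of two reactions of a single class: from left to right as drawn, a 1,3-silyl shift of an allylsilane each time.

The single change between the two structures is the group on C8: a nitro group in the nitro member, a tert-butyl group in the tert-butyl member. On the left-hand side of each reaction, Si6 carries two methyl groups and a hydrogen and is bonded to the methylene carbon C9; C9 is joined to C5, and a carbon-carbon double bond links C5 to C8. On the right-hand side, C8 is a stereocentre with four different substituents: the silyl group, the varied group, a hydrogen and a vinyl group made up of C5 and C9. Each product is an isomer of its reactant. The Si6-C8 bond is new on the right-hand side, and the Si6-C9 bond is gone. C9-C5 rises to a double bond, and C5-C8 drops to a single bond. The varied group stands directly on C8, an atom whose bonds change, on both sides of each reaction. On the left-hand side, C5 and C9 separate C8 from Si6; on the right-hand side, the varied group and Si6 share C8. The atom attached to C8 is a nitrogen in the nitro member and a quaternary carbon in the tert-butyl member.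

Both reaction energies are defined alike: the difference between the reactant and the product, each at its lowest located minimum, with the left-hand side subtracted; lower means more negative or less positive, and a lower member is named only where the two differ by more than 1.0 kcal/mol; the four reaction energies are electronic energies, computed at B3LYP-D3(BJ)/def2-SVP; the same structures, those optimised in the gas phase, are used in both media.

In the gas phase, 2.3 kcal/mol is computed as the reaction energy of the nitro member, 4.2 kcal/mol as that of the tert-butyl member; the difference comes to 1.9 kcal/mol, and the lower value belongs to the nitro member.

Taken in a conductor-like polarizable continuum model of acetonitrile, the reaction energy is 3.3 kcal/mol in the nitro member's case and 4.2 kcal/mol in the tert-butyl member's; neither is named as the lower, since 0.9 kcal/mol is too close to call.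

On paper, the tert-butyl member's reaction forwards and the nitro member's backwards add up to an exchange, whose energy is the tert-butyl member's reaction energy less the nitro member's.

Putting the conductor-like model of acetonitrile in place of the gas phase shifts the nitro member's reaction energy by +1.0 kcal/mol and the tert-butyl member's by 0.0 kcal/mol; the difference was +1.9 kcal/mol and becomes +0.9 kcal/mol: a change of 1.0 kcal/mol.

Within the class (241 counted pairs from 183 reactions), one reaction energy shifts by 0.1 kcal/mol and a pair's difference by 0.2 kcal/mol (median sizes); in eight pairs out of ten the difference changes by 0.5 kcal/mol at most; ranking is possible in the gas phase for 133 pairs: in the conductor-like model of acetonitrile the ranking comes out the same in 122, opposite in none, too close to call in 11; this pair was itself counted.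

In the case of one more pair from this class, the difference in the conductor-like model of acetonitrile can be put equal to the one in the gas phase, a rule that is off by 0.5 kcal/mol or less eight times out of ten; in 122 of the 133 ranked pairs the lower member stays the same; here the difference is no steadier than a single reaction energy, whose median shift is 0.1 kcal/mol against 0.2 kcal/mol; agreement between the two settings is counted; the accuracy of the continuum model is a separate matter.

This pair: a change of 1.0 kcal/mol in the difference, outside the 0.5 kcal/mol that covers eight pairs in ten; the ranking that can be given in the gas phase, with the nitro member lower, is too close to call in the conductor-like model of acetonitrile.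

How often such an estimate holds was counted on some computed cases of the class; for further cases it may hold less often.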